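`COC(=O)[C@]1(Br)C[C@H:6]2[CH:5]=[CH:2][C@@H:3]1[C:1](=O)[O:9]2`

Notes on the bicyclic bromo lactone. C3 is bonded to C1, the lactone carbonyl carbon, to C2 of the ring alkene, and to the quaternary carbon that bears bromine and the methyl ester. C6 is bonded to O9, the lactone ring oxygen, to C5 of the same alkene, and to a methylene joined to that quaternary carbon. The step as drawn: `COC(=O)[C@]1(Br)C[C@H:6]2[CH:5]=[CH:2][C@@H:3]1[C:1](=O)[O:9]2>>O=[C:1]=[O:9].COC(=O)[C@]1(Br)C[CH:6]=[CH:5][CH:2]=[CH:3]1`. As drawn, from left to right, this step is a retro-Diels-Alder loss of carbon dioxide from the bicyclic adduct of a 2-pyrone and an alkene.

Reading the drawing: C3-C1 and C6-O9 break in the same step, so C1 and O9 leave with the carbonyl oxygen as carbon dioxide. C2-C5 drops to a single bond, while C3-C2 and C5-C6 rise to double bonds, so the six-membered carbocycle ends up as a diene; C1-O9 also rises to a double bond.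

From the structures alone, the forecaster reasoned that six electrons would move in a cyclic array. It expected the weak carbon-oxygen bond and the very stable leaving molecule to ease the climb. For the energy of the whole step, the forecaster reasoned that the two bonds lost would be repaid by two new pi bonds. It expected the opened bicyclic skeleton and the conjugated diene to add to that gain. The bare electronic reaction energy should therefore be clearly negative.

Now the height of the climb. Unless something else is named, barriers are counted from the reactant at its lowest located minimum and given in electronic energy, in the gas phase, at ωB97M-V/def2-TZVP//B3LYP-D3(BJ)/def2-SVP. The calculation finds a barrier that comes to 37.3 kcal/mol above the reactant at its lowest located minimum, in electronic energy at ωB97M-V/def2-TZVP//B3LYP-D3(BJ)/def2-SVP in the gas phase. The blind forecast of 31.0 kcal/mol for the barrier in electronic energy above the reactant at its lowest located minimum at ωB97M-V/def2-TZVP//B3LYP-D3(BJ)/def2-SVP in the gas phase proved 6.3 kcal/mol too low.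

Next, the kind of energy. Zero-point energy is the vibrational energy that a molecule keeps even in its lowest vibrational state. With that term included, the saddle point stands at a barrier that comes to 34.7 kcal/mol above the reactant at its lowest located minimum, in electronic energy with zero-point energy at ωB97M-V/def2-TZVP//B3LYP-D3(BJ)/def2-SVP in the gas phase. Enthalpy gives a barrier that comes to 35.0 kcal/mol above the reactant at its lowest located minimum, in enthalpy at ωB97M-V/def2-TZVP//B3LYP-D3(BJ)/def2-SVP in the gas phase. Free energy gives a barrier that comes to 34.2 kcal/mol above the reactant at its lowest located minimum, in free energy (harmonic, 1 atm) at ωB97M-V/def2-TZVP//B3LYP-D3(BJ)/def2-SVP in the gas phase. Treating the low modes separately yields a barrier that comes to 34.3 kcal/mol above the reactant at its lowest located minimum, in free energy (low modes after Grimme, 1 atm) at ωB97M-V/def2-TZVP//B3LYP-D3(BJ)/def2-SVP in the gas phase. At the other standard state, the harmonic treatment shows a barrier that comes to 34.2 kcal/mol above the reactant at its lowest located minimum, in free energy (harmonic, 1 M) at ωB97M-V/def2-TZVP//B3LYP-D3(BJ)/def2-SVP in the gas phase. The low-mode treatment there shows a barrier that comes to 34.3 kcal/mol above the reactant at its lowest located minimum, in free energy (low modes after Grimme, 1 M) at ωB97M-V/def2-TZVP//B3LYP-D3(BJ)/def2-SVP in the gas phase.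

Then the starting point of the count. The minimum at the reactant end of the path is a zero of its own, and from there the calculation has a barrier that comes to 37.3 kcal/mol above the minimum at the reactant end of the path, in electronic energy at ωB97M-V/def2-TZVP//B3LYP-D3(BJ)/def2-SVP in the gas phase.

Last, where the step leads. The path ends with a reaction energy of -8.7 kcal/mol between the minima at the two ends of the path, in electronic energy at ωB97M-V/def2-TZVP//B3LYP-D3(BJ)/def2-SVP in the gas phase. Its ends also show a reaction energy of -13.4 kcal/mol between the minima at the two ends of the path, in electronic energy at B3LYP-D3(BJ)/def2-SVP in the gas phase. The separated species show a reaction energy of -4.9 kcal/mol between the separate, relaxed molecules of the two sides, in electronic energy at ωB97M-V/def2-TZVP//B3LYP-D3(BJ)/def2-SVP in the gas phase. The blind forecast of -18.0 kcal/mol for the reaction energy in electronic energy between the separate, relaxed molecules of the two sides at ωB97M-V/def2-TZVP//B3LYP-D3(BJ)/def2-SVP in the gas phase proved 13.1 kcal/mol too low.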